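Read as drawn, the diene `[CH2:2]=[CH:8][CH:5]=[CH2:9]` carries nothing but hydrogen on its four carbons, with the methylene ends C2 and C9 outside and C8 and C5 inside. The dienophile `N#C/[CH:4]=[CH:1]/Cl` is a trans alkene: C4 bears the cyano group and C1 bears the chlorine. In both paths the same bonds change. C2-C4 forms and C9-C1 forms, which joins the two molecules into a cyclohexene. C2-C8 drops to a single bond, C5-C9 drops to a single bond, C4-C1 drops to a single bond, and C8-C5 rises to a double bond. At the transition state the reacting atoms form a ring of six atoms.

The fork therefore lies in the arrangement of the partners and not in the connectivity. The calculation follows an exo path, `[CH2:2]=[CH:8][CH:5]=[CH2:9].N#C/[CH:4]=[CH:1]/Cl>>N#C[C@H:4]1[CH2:2][CH:8]=[CH:5][CH2:9][C@@H:1]1Cl`, which ends at `N#C[C@H:4]1[CH2:2][CH:8]=[CH:5][CH2:9][C@@H:1]1Cl`, and an endo path, which ends at `N#C[C@@H:4]1[CH2:2][CH:8]=[CH:5][CH2:9][C@H:1]1Cl`. The two products are drawn as mirror images, but each path gives both enantiomers; the cyano group and the chlorine stay trans to one another in each.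

What would one expect from the structures alone? The forecaster reasoned that the cyano group could overlap with the developing density of the diene at C8 and C5 in the endo arrangement. It reasoned that the chlorine would then be kept away from the diene, where its lone pairs should meet the diene cloud with little repulsion. In the exo arrangement the forecaster pictured the roles swapped, with the chlorine expected to repel the diene and the cyano group expected to lose its overlap. The forecaster judged that both factors would point the same way and that the endo barrier would be the lower one.

A convention is needed at this point: energies are given in electronic energy at ωB97M-V/def2-TZVP//B3LYP-D3(BJ)/def2-SVP in the gas phase, unless something else is named, and a barrier is counted from the separated molecules. On the two barriers, the blind forecast that the endo path would have the lower barrier does not hold: the barrier in electronic energy above the separated molecules at ωB97M-V/def2-TZVP//B3LYP-D3(BJ)/def2-SVP in the gas phase on the endo path, 20.2 kcal/mol, and that on the exo path, 20.0 kcal/mol, are about the same. Expressed as a gap, the barrier in electronic energy above the separated molecules at ωB97M-V/def2-TZVP//B3LYP-D3(BJ)/def2-SVP in the gas phase of the exo path and that of the endo path lie 0.2 kcal/mol apart, which counts as about the same. As to a ranking, the exo path and the endo path lie too close to name a winner. At the level of the geometries themselves, the barrier in electronic energy above the separated molecules at B3LYP-D3(BJ)/def2-SVP in the gas phase on the endo path, 14.2 kcal/mol, and that on the exo path, 14.1 kcal/mol, are about the same. The energy released offers a further point of comparison, and here the reaction energy in electronic energy between the separate, relaxed molecules of the two sides at ωB97M-V/def2-TZVP//B3LYP-D3(BJ)/def2-SVP in the gas phase on the endo path, -49.5 kcal/mol, and that on the exo path, -49.5 kcal/mol, are about the same.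

What, then, sets the two saddle points apart? For the quantities that follow, bond orders are Wiberg bond orders in the IAO basis, at B3LYP-D3(BJ)/def2-SVP. With regard to position along the path, the transition state is early in both paths. In the progress of the forming bonds, the two paths are about the same in the mean share of their change in bond order that the two forming bonds have made, the share of its change in bond order that C2-C4 has made and the share of its change in bond order that C9-C1 has made, all at the transition state. One descriptor of the six changing bonds does separate the two structures: the synchronicity at the exo transition state, 0.84, is smaller than that at the endo transition state, 0.91.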